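The forecaster could see the two drawn molecules, the product, the list of bonds that change, and the conditions under which the answer would be judged; it saw no energy, no length and no bond order. The structures are quickly read. Partner A is `[H]/N=[C:9](/C)[NH2:1]`, which bears N1 and C9, and partner B is `[CH2:2]=[CH:8]C`, which bears C2 and C8. In partner A the carbon C9 carries a methyl group, an imine nitrogen and the amino nitrogen N1. In partner B the internal carbon C8 carries a methyl group and C2 is the terminal methylene end. In the product `[H]/N=[C:9](/C)[CH:8](C)[CH2:2][NH2:1]` the alkene carbons stand between C9 and N1. The bond C9-C8 forms, the bond N1-C2 forms, and the bond C9-N1 breaks. The double bond C8-C2 drops to a single bond. The four reacting atoms C9, N1, C2 and C8 make up a ring of four atoms at the transition state.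

From this the forecaster reasoned toward a barrier. It reasoned that a four-membered arrangement would force the breaking carbon-nitrogen bond and the alkene to lie almost parallel. Overlap in the new bonds should then be poor while the old bonds are already being stretched. The forecaster thought that the amidine would also have to give up the delocalisation of the amino lone pair into the imine carbon. The methyl group on the alkene was expected to lend some electron density to C8 for its meeting with C9 (probably a mistake, since a methyl group enriches the far carbon, C2, instead), and the forecaster judged that this help would count for little. A costly insertion was therefore expected. On the position of the transition state the forecaster argued from the balance of bonds. One sigma bond and one pi bond would be given up for two sigma bonds, so the step should be close to thermoneutral. The transition state should then sit near the middle of the path. For the lengths the forecaster reasoned that the carbon-carbon bond would be the harder one to close and should still be long. The nitrogen-carbon bond was expected to be somewhat shorter, since the forecaster pictured a smaller atom and a more advanced transfer.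

The geometry of the saddle point comes next, taken bond by bond. The optimised structure has C9-C8 measuring 2.12 Å at the transition state, on the way to C9-C8 measuring 1.53 Å at the product end of the path. On this carbon-carbon distance: the blind forecast of 2.15 Å for C9-C8 at the transition state is 0.03 Å longer than the calculated value and counts as a hit. The second new bond appears as N1-C2 measuring 1.79 Å, and the path ends with N1-C2 measuring 1.46 Å at the product end of the path. The blind forecast of 2.02 Å for N1-C2 at the transition state is 0.23 Å longer than the calculated value. The bond that has to go starts as C9-N1 measuring 1.38 Å at the reactant end of the path and is found as C9-N1 measuring 1.55 Å at the transition state.

How far each bond has come is a matter of bond orders, and here by bond order is meant the Wiberg bond order in the IAO basis, by charge the IAO charge, at B3LYP-D3(BJ)/def2-SVP. In these terms C9-C8 stands at 38% of its change in bond order at the transition state, while N1-C2 stands at 58% of its change in bond order. For the breaking bond, C9-N1 stands at 28% of its change in bond order. The former double bond is found as C8-C2 with a bond order of 1.25. Over the whole set, on average the three forming and breaking bonds stand at 41% of their change in bond order. As to where the saddle point lies on the path, the blind forecast that the transition state would be central holds: the transition state is central.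

There remains the height of the saddle point. For the energies, what follows is electronic energy at ωB97M-V/def2-TZVP on geometries from B3LYP-D3(BJ)/def2-SVP in the gas phase wherever nothing else is named, with each barrier counted from the separated molecules. Splitting the climb into parts on the level of the geometries, the 27.2 kcal/mol of electronic energy to distort partner A, the 19.4 kcal/mol of electronic energy to distort partner B and the electronic interaction energy of 15.1 kcal/mol between them add up to the barrier of 61.7 kcal/mol in electronic energy above the separated molecules at B3LYP-D3(BJ)/def2-SVP in the gas phase. The refined single-point energy yields a barrier in electronic energy above the separated molecules at ωB97M-V/def2-TZVP//B3LYP-D3(BJ)/def2-SVP in the gas phase that comes to 66.8 kcal/mol. Set against this number, the blind forecast of 62.0 kcal/mol for the barrier in electronic energy above the separated molecules at ωB97M-V/def2-TZVP//B3LYP-D3(BJ)/def2-SVP in the gas phase lies 4.8 kcal/mol under the calculated value.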